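`COC(=O)[C:8]1([N+:7](=[O:2])[O-:4])CC[CH2:3]1`

A: The bonds to account for are H3-O4, which forms, and H3-C3 and C8-N7, which break, in `COC(=O)[C:8]1([N+:7](=[O:2])[O-:4])CC[CH2:3]1>>COC(=O)[C:8]1=[CH:3]CC1.[N:7](=[O:2])[OH:4]`.

B: Where do those atoms sit in the reactant?

A: The reactant is built on a four-membered ring. C8 is one of its carbons and carries two groups, the methyl ester group and the nitro group. N7 is the nitrogen of that nitro group, with a formal positive charge. O4 is the oxygen on N7 with the formal negative charge, and O2 is the other oxygen on N7. C3 is the ring carbon bonded to C8, and it bears H3 and one further hydrogen. The remaining two ring carbons are methylene groups and carry no labels.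

B: And the drawn products?

A: There are two molecules. One keeps the ring and the ester group on C8, and C3-C8 rises to a double bond. The other carries N7, O2, O4 and H3, with the former H3 on O4. As drawn, from left to right, this step is a five-centre loss of nitrous acid from a nitroalkane.

B: Which carbon stays bonded to N7 in the drawing?

A: None of them. N7 leaves with both its oxygens, and H3 passes from C3 to O4.

B: What conventions do you take for the path?

A: Throughout, the level is B3LYP-D3(BJ)/def2-SVP in the gas phase, the energies are given in electronic energy and a barrier is counted from the minimum at the reactant end of the path, unless something else is named. By bond order is meant the Wiberg bond order in the IAO basis, by charge the IAO charge. The path has a single stage.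

B: Then read H3-O4, H3-C3 and C8-N7 along that path.

A: In the calculation, 2% of the way along the stretch of the path in which the bonds change, the electronic energy at B3LYP-D3(BJ)/def2-SVP in the gas phase lies 8.3 kcal/mol above the minimum at the reactant end of the path; H3-O4 measures 2.20 Å (bond order 0.01), H3-C3 measures 1.10 Å (0.93), C8-N7 measures 1.68 Å (0.75).

B: What do the same three bonds show at the next point?

A: Next, 51% of the way along that stretch, the energy lies at 32.3 kcal/mol; H3-O4 measures 1.80 Å (bond order 0.07), H3-C3 measures 1.11 Å (0.84), C8-N7 measures 2.15 Å (0.44). The point at 51% of that stretch is not the path's end: its energy stands 12.0 kcal/mol above the minimum at the product end of the path. The step has a 20.3 kcal/mol reaction energy in electronic energy between the minima at the two ends of the path at B3LYP-D3(BJ)/def2-SVP in the gas phase.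

B: Where does the transition state lie?

A: The transition state comes at 77% of the stretch of the path in which the bonds change.

B: How high does it stand?

A: The saddle point carries a 46.4 kcal/mol barrier in electronic energy above the minimum at the reactant end of the path at B3LYP-D3(BJ)/def2-SVP in the gas phase. Right beside it stands a 50.4 kcal/mol barrier in electronic energy above the minimum at the reactant end of the path at ωB97M-V/def2-TZVP//B3LYP-D3(BJ)/def2-SVP in the gas phase.

B: Judged by bond order, what is the position of that saddle point?

A: The three forming and breaking bonds have made 62% of their change in bond order at the transition state, on average: by that measure (under 40% early, over 60% late) it is late; where it lies on the way, in per cent of the stretch, is another measure.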